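The bonds to be made and those to be cut back to single bonds can be read from the labelled reaction `CC(C)/[CH:5]=[S+:2]/[O-:1].C[C:6](c1ccco1)=[CH2:8]>>CC(C)[C@H:5]1[S:2][O:1][CH2:8][C@@:6]1(C)c1ccco1`: C5-C6 and O1-C8 form, while C5-S2 and C6-C8 each drop to a single bond. The step drawn here, read from left to right, is a 1,3-dipolar cycloaddition of a sulfine (a thiocarbonyl oxide) to an alkene. The sulfine `CC(C)/[CH:5]=[S+:2]/[O-:1]` supplies a chain of three atoms: C5, S2 and O1. C5 is joined to S2 by a double bond and S2 to O1 by a single bond; as drawn, S2 carries the formal positive charge and O1 the formal negative charge. C5 holds one hydrogen and an isopropyl group, whose branching carbon is bonded directly to C5. The alkene `[CH2:8]=[C:6](C)c1ccco1` supplies two atoms, C6 and C8, joined by a double bond. C8 is a terminal methylene carbon with two hydrogens and no other substituent. C6 holds a methyl group and a furan ring, attached through the ring carbon next to the furan oxygen, so the furan ring stands directly on the alkene. The new bonds pair the ends of the chain with the ends of the alkene in one particular way: C5, the carbon bearing the isopropyl group, bonds to C6, the substituted alkene carbon, and O1 bonds to the methylene carbon C8. In the product `CC(C)[C@H:5]1[S:2][O:1][CH2:8][C@@:6]1(C)c1ccco1` the atoms C5, S2, O1, C8 and C6 make up a saturated five-membered ring with sulfur and oxygen side by side. The formal charges of the sulfine are gone, and S2 is a neutral sulfur between C5 and O1. The link S2-O1 stands as a single bond in both drawings. C6 now carries four carbon substituents: C5, C8, the methyl group and the furan ring. C8 is a methylene carbon between C6 and O1. C5 and C6 are neighbouring stereocentres, each drawn with a defined configuration. The furan ring is drawn unchanged on both sides. At the saddle point the reacting atoms C5, S2, O1, C8 and C6 form a ring of five atoms, and the arrangement is exo. Endo and exo go by the alkene's methyl group here, and not by its aryl group. A bond's progress is the share made of its change in Wiberg bond order from end to end of the path; the energies, electronic, in the gas phase, at B3LYP-D3(BJ)/def2-SVP, count from the complex of the two partners. The step has a barrier of 17.3 kcal/mol and a reaction energy of -25.7 kcal/mol. At the saddle point C5-C6 measures 2.38 Å (bond order 0.30) and O1-C8 measures 1.95 Å (bond order 0.45). On the mean the two forming bonds have come 39% of their way at the saddle point; the 299 steps of its class computed alike show a median of 37%, eight of ten between 33% and 39%: this step lies at the upper edge of that span, within a point of its end. Cut in two at their median reaction energy, -30.6 kcal/mol, these steps part so: the more downhill half has its saddle points at a median of 36%, the other half at 38%: in this class the bonds have come less far at the saddle points of the more downhill steps; this step is of the less downhill half. Beside two other classes computed alike, from the most downhill on, each with its median reaction energy and the median of how far the bonds have come at its saddle points: 145 steps of the kind a 1,3-dipolar cycloaddition of an azide to an alkyne: -66.6 kcal/mol, 22%; this step's own class, 299 steps: -30.6 kcal/mol, 37%; 128 steps of the kind a loss of dihydrogen from a five-membered ring (a 1,4-elimination across the ring): +10.1 kcal/mol, 47%. Within 4 points of the median of this step's class: there lie eight of ten or more of its steps, and so much a next step of the class has to allow for; less far the more downhill that next step is. Oxidised sulfur needs a larger basis than def2-SVP. On the same geometries the more reliable ωB97M-V/def2-TZVP gives this step a barrier of 25.8 kcal/mol and a reaction energy of -22.7 kcal/mol. At ωB97M-V/def2-TZVP the median reaction energy for this step's class would be about -27 kcal/mol in place of -30.6 kcal/mol.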